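Student: What exactly does "the barrier" of this step mean, when it can be quoted as several different numbers?

Tutor: Start with the bonds in `N#Cc1cccc([C:3](=[S:4])[O:9][c:8]2ccccc2)c1>>N#Cc1cccc([C:3]([S:4][c:8]2ccccc2)=[O:9])c1`: C8-S4 forms and C8-O9 breaks. C8 belongs to the phenyl ring, and that ring leaves O9 for S4. C3 stays bonded to both S4 and O9 in the two structures, yet O9-C3 rises to a double bond and C3-S4 drops to a single bond. The cyano group stands on the other ring, and none of its bonds changes in the drawing. The step drawn here, read from left to right, is a 1,3 shift of an aryl group from oxygen to sulfur in O-aryl thiono compounds.

Three things stay open. From which point on the path do we count? What happens to the number when the level of theory changes on the same geometries? And what does a continuum medium do to it?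

Let us fix a convention for the energies. Unless the sentence names something else, read every energy as electronic energy at ωB97M-V/def2-TZVP on geometries from B3LYP-D3(BJ)/def2-SVP in the gas phase and every barrier as measured from the reactant at its lowest located minimum. For this saddle point the calculation finds a barrier of 44.2 kcal/mol in electronic energy above the reactant at its lowest located minimum at ωB97M-V/def2-TZVP//B3LYP-D3(BJ)/def2-SVP in the gas phase.

Student: Is there another place to count from?

Tutor: Yes, the path has a minimum at its reactant end, a starting point of its own. Counted from there, the step has a barrier of 44.2 kcal/mol in electronic energy above the minimum at the reactant end of the path at ωB97M-V/def2-TZVP//B3LYP-D3(BJ)/def2-SVP in the gas phase.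

Student: And if the structures stay and the method changes?

Tutor: Let us put the levels side by side: one set of structures, the saddle point and the minima on both sides as optimised at B3LYP-D3(BJ)/def2-SVP, gives a barrier in electronic energy above the reactant at its lowest located minimum in the gas phase of 42.7 kcal/mol at B3LYP-D3(BJ)/def2-SVP, 46.5 kcal/mol at M06-2X/6-311+G(d,p), 48.2 kcal/mol at M06-2X/6-31G(d), 43.8 kcal/mol at PBE0-D3(BJ)/def2-SVP and 44.2 kcal/mol at ωB97M-V/def2-TZVP. Now set each one against the level of the geometries. In electronic energy in the gas phase, the change from B3LYP-D3(BJ)/def2-SVP to PBE0-D3(BJ)/def2-SVP//B3LYP-D3(BJ)/def2-SVP raises the barrier, counted from the reactant at its lowest located minimum, by 1.1 kcal/mol. Next, in electronic energy in the gas phase, the change from B3LYP-D3(BJ)/def2-SVP to M06-2X/6-311+G(d,p)//B3LYP-D3(BJ)/def2-SVP raises the barrier, counted from the reactant at its lowest located minimum, by 3.8 kcal/mol. Likewise, in electronic energy in the gas phase, the change from B3LYP-D3(BJ)/def2-SVP to M06-2X/6-31G(d)//B3LYP-D3(BJ)/def2-SVP raises the barrier, counted from the reactant at its lowest located minimum, by 5.5 kcal/mol.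

The medium comes last, with two continuum models for each of two solvents. The barrier, counted from the reactant at its lowest located minimum, moves by 0.1 kcal/mol on the way from the gas phase into a conductor-like polarizable continuum model of acetonitrile, at B3LYP-D3(BJ)/def2-SVP, in electronic energy: the two values count as about the same. With the second model, the barrier, counted from the reactant at its lowest located minimum, moves by 0.2 kcal/mol on the way from the gas phase into the SMD (solvation model based on density) continuum model of acetonitrile, at B3LYP-D3(BJ)/def2-SVP, in electronic energy: the two values count as about the same. In the other solvent, the barrier, counted from the reactant at its lowest located minimum, moves by 0.1 kcal/mol on the way from the gas phase into a conductor-like polarizable continuum model of toluene, at B3LYP-D3(BJ)/def2-SVP, in electronic energy: the two values count as about the same. With its second model, the barrier, counted from the reactant at its lowest located minimum, moves by 0.0 kcal/mol on the way from the gas phase into the SMD (solvation model based on density) continuum model of toluene, at B3LYP-D3(BJ)/def2-SVP, in electronic energy: the two values count as about the same.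

Student: Where does the step lead?

Tutor: The step ends in a -10.6 kcal/mol reaction energy in electronic energy between the minima at the two ends of the path at ωB97M-V/def2-TZVP//B3LYP-D3(BJ)/def2-SVP in the gas phase. The same path ends in a -8.7 kcal/mol reaction energy in electronic energy between the minima at the two ends of the path at B3LYP-D3(BJ)/def2-SVP in the gas phase.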